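`C[C:6]1(C)[C:7](=O)[O:9][C@@H:5]1c1ccncc1>>C[C:6](C)=[CH:5]c1ccncc1.O=[C:7]=[O:9]`

`CC[C@H:5]1[O:9][C:7](=O)[C:6]1(C)C>>CC[CH:5]=[C:6](C)C.O=[C:7]=[O:9]`

The two reactions drawn here belong to one class: read from left to right, each is a loss of carbon dioxide from a beta-lactone ([2+2] cycloreversion to an alkene).

In the 4-pyridyl member and the ethyl member alike, the reactant holds a four-membered ring of C5, C6, C7 and O9. C7 is the carbonyl carbon of the lactone, bonded in the ring to O9 and C6 and carrying a doubly bonded oxygen outside the ring. C6 carries two methyl groups, and C5 carries one hydrogen. Two ring bonds break, C6-C7 and C5-O9, and no bond forms between atoms that were apart. The other two ring bonds stay: C6-C5 rises to a double bond, and O9-C7 rises to a double bond. C7 and O9 leave with the carbonyl oxygen as carbon dioxide, and C5 and C6 become the alkene carbons. The one group that is changed sits directly on a reacting atom, C5, the atom that loses the bond to O9. In the 4-pyridyl member that group is a pyridine ring attached through the carbon opposite its nitrogen; in the ethyl member it is a two-carbon chain. The alkene product keeps on C5 its hydrogen and the changed group, and on C6 the two methyl groups.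

The energies in both media rest on the geometries optimised in the gas phase; for either member a barrier is the height above the reactant at its lowest located minimum; gaps of 1.0 kcal/mol or less are left uncalled; all barriers here are electronic energies from one level, B3LYP-D3(BJ)/def2-SVP. The 4-pyridyl member comes to a barrier of 39.3 kcal/mol in the gas phase, the ethyl member to one of 35.7 kcal/mol, a gap of 3.6 kcal/mol with the ethyl member as the lower. In a conductor-like polarizable continuum model of acetonitrile the barrier is 36.5 kcal/mol for the 4-pyridyl member and 32.7 kcal/mol for the ethyl member; the ethyl member's is the lower by 3.8 kcal/mol. Between the gas phase and the conductor-like model of acetonitrile the two barriers move by -2.8 kcal/mol (the 4-pyridyl member) and -3.0 kcal/mol (the ethyl member); the gap between the two, counted as the ethyl member's barrier less the 4-pyridyl member's, changes from -3.6 kcal/mol to -3.8 kcal/mol, by 0.2 kcal/mol. Over 196 counted pairs, made of 106 reactions of this class, a barrier's move has a median size of 4.3 kcal/mol, a gap's move one of 1.4 kcal/mol, and eight of ten gaps move by no more than 3.1 kcal/mol; where the gap is called in the gas phase, in 151 pairs, the order holds in the conductor-like model of acetonitrile in 140, turns in none and is too close to call in 11; this pair is among those counted. Should a further pair of this class come up, the gap in the conductor-like model of acetonitrile is estimated as the gap in the gas phase, plus or minus 3.1 kcal/mol in eight cases of ten; a barrier by itself moves by 4.3 kcal/mol in the median, at least twice as far as a gap (1.4 kcal/mol); what is counted is what the change of medium does to a pair's gap, not the error of the continuum model. For this pair the gap's move is 0.2 kcal/mol: within the 3.1 kcal/mol that covers eight cases of ten; the pair's order holds: the ethyl member has the lower barrier in the gas phase and in the conductor-like model of acetonitrile.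

How often such an estimate holds was counted on some computed cases of the class; for further cases it may hold less often.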